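The question: which bonds change in `FC(F)(F)[C:2]#[N+:9][O-:3].CC[C:7](C)=[CH2:6]>>CC[C@@:7]1(C)[C:2](C(F)(F)F)=[N:9][O:3][CH2:6]1`, what does the step build, and how high is its barrier?

C2-C7 and O3-C6 have to be made, C2-N9 drops to a double bond and C7-C6 drops to a single bond. No atom leaves and no hydrogen moves, so every atom of the two partners stands in the product.

The nitrile oxide `[O-:3][N+:9]#[C:2]C(F)(F)F` brings the three-atom chain C2, N9, O3. C2 bears the trifluoromethyl group and is joined to N9 by a triple bond; N9 carries the formal plus charge and O3 the formal minus charge. The two ends of this chain, C2 and O3, are the atoms that take up new bonds. The alkene `[CH2:6]=[C:7](C)CC` brings C7 and C6, joined by the double bond. C6 is the methylene end, with two hydrogens; C7 bears a methyl group and an ethyl group and carries no hydrogen.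

The labels pair the ends: C2 joins C7 and O3 joins C6, so the carbon of the chain meets the substituted alkene carbon and the oxygen meets the methylene end. The product `CC[C@:7]1(C)[CH2:6][O:3][N:9]=[C:2]1C(F)(F)F` has a ring of five atoms as drawn, running C7, C2, N9, O3, C6 and back to C7. C2 keeps its trifluoromethyl group and now has a double bond to N9. O3-N9 is drawn as a single bond on both sides of the arrow, and the formal charges on N9 and O3 are gone in the product. C7 now has four carbon neighbours, the methyl group, the ethyl group, C2 and C6, and it is the one stereocentre drawn.

At the saddle point the reacting atoms form a ring of five atoms, C2, N9, O3, C6 and C7. What remains is the height of that saddle point.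

Each number in a solvent rests on single points at the gas-phase geometries, in electronic energy at B3LYP-D3(BJ)/def2-SVP, and is set against the gas phase; the barrier is counted from the complex of the two partners; up to 0.5 kcal/mol counts as about the same. For this step the calculation finds a barrier of 15.8 kcal/mol in the gas phase. With the conductor-like model, acetonitrile raises the barrier by 0.1 kcal/mol; toluene leaves it unchanged to the tenth of a kcal/mol: both count as about the same as in the gas phase. With SMD, acetonitrile raises the barrier by 0.3 kcal/mol; toluene raises it by 0.5 kcal/mol: both count as about the same as in the gas phase. The conductor-like model and SMD lie within 0.5 kcal/mol of each other in the barrier, for each solvent. The charges are IAO charges. The labelled atoms are C2, N9 and O3 of the nitrile oxide and C6 and C7 of the alkene: C2-C7 and O3-C6 form at them, C2-N9 drops to a double bond, C7-C6 drops to a single bond, and O3-N9 is the remaining bond among them, drawn single throughout. At the transition state the labelled atoms bear 0.25 e less charge, signs aside, than at the reactant end of the path. In every 100 steps computed alike whose labelled atoms bear over 0.10 e less charge, signs aside, at the transition state, acetonitrile in the conductor-like model lowers the barrier in 31, raises it in 33 and leaves it about the same in 36: this step belongs to the 36 with about the same barrier; in SMD acetonitrile leaves this step's barrier about the same.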